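`[F:5][C:8][F:3].COc1ccc(C(C)(C)[C:9]#[CH:4])cc1`

Let us start with what sits on each reacting atom. C8 carries two fluorines, F5 and F3, and no other substituent. C4 is the terminal alkyne carbon and bears one hydrogen. C9 is the inner alkyne carbon; it is joined to a quaternary carbon with two methyl groups and a methoxyphenyl ring. We write the step on the board as `[F:5][C:8][F:3].COc1ccc(C(C)(C)[C:9]#[CH:4])cc1>>COc1ccc(C(C)(C)[C:9]2=[CH:4][C@:8]2([F:5])[F:3])cc1`. The step drawn here, read from left to right, is an addition of a singlet carbene to an alkyne (a cyclopropene forms). Two bonds form, C8-C4 and C8-C9. The drawn product holds a three-membered ring. The link between C4 and C9 is triple on the left and double on the right.

What would we say from these structures alone? The forecaster reasoned that the fluorine lone pairs would feed the empty carbon orbital and tame the carbene. It reasoned that a triple bond should be a poorer partner than a double bond. It expected the open terminal end at C4 to attract C8. It expected C8-C4 to change before C8-C9. Both new bonds should still form in one concerted motion over a single transition state. The forecaster concluded that the path would run in one stage. The forecaster judged that a tamed carbene and an unreactive triple bond would put the transition state in a central position. It expected a barrier above those of carbene additions to simple alkenes.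

Now the path. Barriers are counted from the complex of the two partners; unless something else is named they are given in electronic energy, in the gas phase, at B3LYP-D3(BJ)/def2-SVP. By bond order is meant the Wiberg bond order in the IAO basis, by charge the IAO charge. We keep our eyes on C8 and its links to C4 and C9, and at 25% of the stretch of the path in which the bonds change the electronic energy at B3LYP-D3(BJ)/def2-SVP in the gas phase is 7.6 kcal/mol above the complex of the two partners, with C8-C4 at 2.67 Å (bond order 0.15), C8-C9 at 2.31 Å (0.15).

Where does the transition state lie? The transition state lies at 44% of the stretch of the path in which the bonds change. The blind forecast that the transition state would be central does not hold: judged by how far the bond changes have come at the transition state, 36% on average (under 40% early, over 60% late), the transition state is early; the per cent of the stretch says where it lies on the way, which is another measure.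

How high is the climb? At the top stands a barrier of 14.8 kcal/mol in electronic energy above the complex of the two partners at ωB97M-V/def2-TZVP//B3LYP-D3(BJ)/def2-SVP in the gas phase. Next to it comes a barrier of 10.1 kcal/mol in electronic energy above the complex of the two partners at B3LYP-D3(BJ)/def2-SVP in the gas phase. The blind forecast of 17.0 kcal/mol for the barrier in electronic energy above the complex of the two partners at B3LYP-D3(BJ)/def2-SVP in the gas phase was 6.9 kcal/mol too high.

Where along the stretch does each new bond reach its midpoint? C8-C4 is half changed at 55% of the stretch of the path in which the bonds change, and C8-C9 is half changed at 49% of that stretch. For the sequence of these two bonds, the blind forecast that C8-C4 would change before C8-C9 along the path has the numbers leaning against it: they put C8-C9 ahead, though not by enough on every measure for a firm call. On the shape of the path: the forecast that the path would run in one stage holds: the path has a single stage.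

Then we look again at C8-C4 and C8-C9, and at 98% of the stretch of the path in which the bonds change the electronic energy at B3LYP-D3(BJ)/def2-SVP in the gas phase is 25.4 kcal/mol below the complex of the two partners, with C8-C4 at 1.72 Å (bond order 0.87), C8-C9 at 1.42 Å (1.04). The point at 98% of that stretch is not the path's end: its energy stands 28.2 kcal/mol above the minimum at the product end of the path. The calculation gives a -53.6 kcal/mol reaction energy in electronic energy between the minima at the two ends of the path at B3LYP-D3(BJ)/def2-SVP in the gas phase.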